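How high is the barrier on each of the four ring-forming paths open to a methyl-substituted diene and a fluorinated aromatic aldehyde, and what goes with it?

The diene is `C/[CH:4]=[CH:8]/[CH:7]=[CH2:3]` and the aldehyde is `Fc1cccc([CH:2]=[O:6])c1`. C4 carries the methyl group and one hydrogen, while C3 is a bare methylene end. C8 and C7 are the inner carbons of the diene. C2 is the carbonyl carbon, it bears the fluorinated aryl ring and one hydrogen, and O6 is double-bonded to it.

Two bonds form on every path, and the fork lies in which ends meet. In one pairing the new bonds are C3-C2 and C4-O6, as drawn in `C/[CH:4]=[CH:8]/[CH:7]=[CH2:3].Fc1cccc([CH:2]=[O:6])c1>>C[C@@H:4]1[CH:8]=[CH:7][CH2:3][C@H:2](c2cccc(F)c2)[O:6]1`. This pairing goes by the name meta. In the other pairing the new bonds are C4-C2 and C3-O6, as drawn in `C/[CH:4]=[CH:8]/[CH:7]=[CH2:3].Fc1cccc([CH:2]=[O:6])c1>>C[C@H:4]1[CH:8]=[CH:7][CH2:3][O:6][C@H:2]1c1cccc(F)c1`. This one goes by the name ortho. The methyl-bearing carbon thus ends up bound to O6 in the meta products and to C2 in the ortho products. Either pairing closes a ring of six atoms: C2, O6, C3, C4, C7 and C8. In that ring C2-O6, C3-C7 and C4-C8 drop to single bonds and C7-C8 rises to a double bond.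

Each pairing also goes two ways, by the names endo and exo, with the same bonds forming in both. The meta pairing gives `C[C@@H]1C=CC[C@H](c2cccc(F)c2)O1` on the endo path and `C[C@H]1C=CC[C@H](c2cccc(F)c2)O1` on the exo path. The ortho pairing gives `C[C@H]1C=CCO[C@H]1c1cccc(F)c1` on the endo path and `C[C@H]1C=CCO[C@@H]1c1cccc(F)c1` on the exo path.

The forecaster reasoned that the methyl group on C4 would push the largest coefficient of the filled diene orbital to the remote terminus C3. It expected that the strongest orbital interaction would join C3 to the carbonyl carbon C2, and that O6 would close onto C4. The forecaster argued that the ortho paths would bring the methyl-bearing C4 against the aryl-bearing C2. The forecaster concluded that both ortho barriers would sit above both meta barriers. The forecaster thought that the aryl group would gain attractive contact with the diene in the endo arrangement, so endo should lie below exo within each pair. That endo gap was expected to be the smaller effect. The expected ranking would run endo meta, exo meta, endo ortho, exo ortho.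

The setting, unless another is named: electronic energy, ωB97M-V/def2-TZVP//B3LYP-D3(BJ)/def2-SVP, the gas phase, with a barrier measured from the separated molecules. As for the sequence of barriers, the blind forecast that the barriers would rise in the order the endo meta path, the exo meta path, the endo ortho path and the exo ortho path holds: in rising order of the barrier in electronic energy above the separated molecules at ωB97M-V/def2-TZVP//B3LYP-D3(BJ)/def2-SVP in the gas phase: the endo meta path, 21.9 kcal/mol; the exo meta path, 23.6 kcal/mol; the endo ortho path, 25.3 kcal/mol; the exo ortho path, 27.6 kcal/mol.

Now the transition states, where the reacting atoms form a ring of six atoms on each of the four paths. The bond orders are of Wiberg's kind, in the IAO basis, at B3LYP-D3(BJ)/def2-SVP. The transition state is central in all four paths.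

Take the endo structure of the meta pairing. C3-C2 has covered 48% of the way to its product bond order at the transition state of the endo meta path, while C4-O6 has covered 40% of the way to its product bond order. That saddle point has a synchronicity of 0.90 at the transition state of the endo meta path.

The ortho pairing with the same name comes next. C4-C2 has covered 44% of the way to its product bond order at the transition state of the endo ortho path, while C3-O6 has covered 46% of the way to its product bond order. At the transition state of the endo ortho path, C3-O6 and C4-C2 are about equally far along, and this saddle point shows a synchronicity of 0.98 at the transition state of the endo ortho path.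

Back in the meta pairing, the exo structure is the third to examine. C3-C2 has covered 47% of the way to its product bond order at the transition state of the exo meta path, while C4-O6 has covered 39% of the way to its product bond order. The same structure has a synchronicity of 0.91 at the transition state of the exo meta path.

There remains the exo structure of the ortho pairing. C4-C2 has covered 42% of the way to its product bond order at the transition state of the exo ortho path, while C3-O6 has covered 46% of the way to its product bond order. C3-O6 and C4-C2 are about equally far along at the transition state of the exo ortho path, and this saddle point shows a synchronicity of 0.95 at the transition state of the exo ortho path.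

What, then, separates the paths in energy? Within the meta pairing, the endo meta path is favoured over the exo meta path, of the paths computed, and the barrier in electronic energy above the separated molecules at ωB97M-V/def2-TZVP//B3LYP-D3(BJ)/def2-SVP in the gas phase of the endo meta path lies 1.7 kcal/mol below that of the exo meta path. Across the two pairings with the endo name, the barrier in electronic energy above the separated molecules at ωB97M-V/def2-TZVP//B3LYP-D3(BJ)/def2-SVP in the gas phase of the endo ortho path lies 3.4 kcal/mol above that of the endo meta path. The series as a whole spans a range of 5.7 kcal/mol between the lowest and the highest value of the barrier in electronic energy above the separated molecules at ωB97M-V/def2-TZVP//B3LYP-D3(BJ)/def2-SVP in the gas phase in the series.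

Now the products. Closing the ring gives a reaction energy on the endo meta path of -26.0 kcal/mol in electronic energy between the separate, relaxed molecules of the two sides at ωB97M-V/def2-TZVP//B3LYP-D3(BJ)/def2-SVP in the gas phase. Its exo counterpart shows a reaction energy on the exo meta path of -25.0 kcal/mol in electronic energy between the separate, relaxed molecules of the two sides at ωB97M-V/def2-TZVP//B3LYP-D3(BJ)/def2-SVP in the gas phase. The ortho pairing comes with a reaction energy on the endo ortho path of -23.5 kcal/mol in electronic energy between the separate, relaxed molecules of the two sides at ωB97M-V/def2-TZVP//B3LYP-D3(BJ)/def2-SVP in the gas phase. Its exo counterpart comes with a reaction energy on the exo ortho path of -23.5 kcal/mol in electronic energy between the separate, relaxed molecules of the two sides at ωB97M-V/def2-TZVP//B3LYP-D3(BJ)/def2-SVP in the gas phase.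

Does the reaction energy go along with the barrier here?

Among the four paths, in every pair that differs in both, the lower barrier in electronic energy above the separated molecules at ωB97M-V/def2-TZVP//B3LYP-D3(BJ)/def2-SVP in the gas phase goes with the lower reaction energy between the separate, relaxed molecules of the two sides; in two further pairs the barrier differs though the reaction energy does not.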